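`N#C/[CH:5]=[CH:9]/[CH:6]=[CH2:1].C/[CH:8]=[CH:4]/[N+](=O)[O-]`

Both reactions join a four-carbon diene to the same nitroalkene, `C/[CH:8]=[CH:4]/[N+](=O)[O-]`. In that partner the nitro group sits on C4 and a methyl group on C8, the two carbons of the double bond. The bonds C1-C8 and C5-C4 form, and a six-membered carbocycle results. The diene is `[CH2:1]=[CH:6]/[CH:9]=[CH:5]/C#N` in the cyano member and `[CH2:1]=[CH:6][CH:9]=[CH2:5]` in the hydrogen member. The one change therefore stands on C5 itself, an atom that acquires a new bond, and its partner across that bond is the nitro-bearing C4. The labelled reaction of the cyano member is `N#C/[CH:5]=[CH:9]/[CH:6]=[CH2:1].C/[CH:8]=[CH:4]/[N+](=O)[O-]>>C[C@H:8]1[CH2:1][CH:6]=[CH:9][C@@H:5](C#N)[C@@H:4]1[N+](=O)[O-]`.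

From the structures alone, the forecaster reasoned that electrons should flow from the diene into the nitroalkene. It reasoned that a cyano group conjugated with the diene would leave the diene poorer in electrons and would weaken that interaction. A substituent on C5 facing the nitro-bearing C4 was expected to add a further penalty in the same direction. The forecaster expected the electronic effect to be the main one, and it expected the hydrogen member to have the lower barrier.

For what comes next, the level is ωB97M-V/def2-TZVP//B3LYP-D3(BJ)/def2-SVP in the gas phase and the energies are given in electronic energy, unless something else is named; a barrier is counted from the separated molecules. On the order of the two members, the blind forecast that the hydrogen member would have the lower barrier holds: the barrier in electronic energy above the separated molecules at ωB97M-V/def2-TZVP//B3LYP-D3(BJ)/def2-SVP in the gas phase for the cyano member, 19.7 kcal/mol, is higher than that for the hydrogen member, 17.6 kcal/mol. The blind forecast of 3.0 kcal/mol for the gap by which the hydrogen member would lie below the other, both barriers taken in electronic energy above the separated molecules at ωB97M-V/def2-TZVP//B3LYP-D3(BJ)/def2-SVP in the gas phase, came out 0.9 kcal/mol too large, which counts as a hit. Stated directly, the barrier in electronic energy above the separated molecules at ωB97M-V/def2-TZVP//B3LYP-D3(BJ)/def2-SVP in the gas phase of the cyano member lies 2.1 kcal/mol above that of the hydrogen member.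

The substituent stands on C5. The bond to ask about at once is C5-C4, along with the extent of bond change; here the bond orders are of Wiberg's kind, in the IAO basis, at B3LYP-D3(BJ)/def2-SVP. By the calculation, the two members are about the same in the C5-C4 distance and the mean share of their change in bond order that the two forming bonds have made, all at the transition state. At the other end of the diene, C1-C8 at the transition state of the hydrogen member, 2.13 Å, is longer than that bond at the transition state of the cyano member, 2.08 Å. Within the cyano member, C1-C8 at the transition state of the cyano member, 2.08 Å, is shorter than C5-C4, 2.42 Å, and the optimised saddle point shows a synchronicity of 0.75 at the transition state of the cyano member. Within the hydrogen member, C1-C8 at the transition state of the hydrogen member, 2.13 Å, is shorter than C5-C4, 2.40 Å, accompanied by a synchronicity of 0.80 at the transition state of the hydrogen member. Both saddle points are exo, with the reacting atoms in a ring of six, and the transition state is early in both members. As for where the step ends, the reaction energy in electronic energy between the separate, relaxed molecules of the two sides at ωB97M-V/def2-TZVP//B3LYP-D3(BJ)/def2-SVP in the gas phase for the cyano member, -43.5 kcal/mol, is higher than that for the hydrogen member, -49.2 kcal/mol. With the energies taken from the method of the geometries, the barrier in electronic energy above the separated molecules at B3LYP-D3(BJ)/def2-SVP in the gas phase for the hydrogen member, 10.9 kcal/mol, is lower than that for the cyano member, 12.5 kcal/mol.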